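The forecaster thought of charge on seeing `c1(N2C[C@@H]([C@@H]([N:6](CCC[CH2:4][Br:2])C)C2)O)cc(C2CCCC2)nc(n1)N>>C1(c2nc(nc(c2)N2C[C@H](O)[C@@H]([N+:6]3(C)CCC[CH2:4]3)C2)N)CCCC1.[Br-:2]`: a neutral molecule should become a separated cation and anion. The drawing shows a cyclisation in which an amine displaces bromide from its own chain. Two bonds change: N6-C4 forms and C4-Br2 breaks. The product has a five-membered ring that holds N6, C4 and three further carbons, with a positive formal charge on N6.

How high should the barrier be? The forecaster reasoned that in the gas phase little would stabilize the developing ions beyond their mutual attraction and internal contacts. The short chain would prevent a collinear approach, and that bend should cost some energy. The forecaster judged the basic nitrogen, the primary carbon and the bromide leaving group to favour the step. The hydroxyl group on the pyrrolidine ring was expected to swing toward the departing bromide and stabilize its growing negative charge. A contact between that hydroxyl group and the nitrogen might have to be given up, and that loss would offset part of the gain. The forecaster concluded with one figure for the barrier.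

What should the transition state look like? The forecaster pictured C4-Br2 strongly stretched beyond its normal length. The forecaster reasoned that the ring constraint and the need to stabilize charge would bring the attacking nitrogen close to its carbon. Each of the two bonds was given a guessed length.

How high is the barrier in the calculation? The neural network potential OrbMol v2 gave both energies and geometries. The measure is gas-phase electronic energy, from the path's first minimum. The ring closure comes with a 25.7 kcal/mol barrier. The blind guess of 22.0 kcal/mol for the barrier lay 3.7 kcal/mol too low. The calculation also gives a reaction energy of -7.4 kcal/mol, between the minima at either end, with the products together as an ion pair. The path started from a single starting conformer.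

How much of each bond is present at the saddle point? GFN2-xTB provided the Wiberg bond orders. The computed structure shows a bond order of 0.37 for N6-C4 in the transition structure beside a bond order of 0.51 for C4-Br2.

What of the bond to bromine? The reactant has a C4-Br2 separation of 1.95 Å at the reactant end of the path, and the saddle point has C4-Br2 of length 2.55 Å at the saddle. The forecast of 2.60 Å for C4-Br2 was 0.05 Å too long.

And the new ring bond? The product carries N6-C4 measuring 1.52 Å at the end of the path, set beside an N6-C4 separation of 1.99 Å at the saddle. The guess of 2.02 Å for N6-C4 proved 0.03 Å too long. The potential approximates ωB97M-V in def2-TZVPD.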